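Let us start with what stands on the board. One partner is `[H]/[N:6]=[NH+:7]/[CH2-:4]`: a chain of three heavy atoms, with a methylene end C4 drawn with a negative charge, a central N7 drawn with a positive charge and carrying a hydrogen, and a terminal N6 that also carries a hydrogen. The other partner is `C[CH:2](C)[CH:3]=O`: an aldehyde whose formyl carbon C3 is bonded to C2, and C2 bears two methyl groups and one hydrogen.

Now the product, `C[CH:2](C)[CH2:4][NH:7][NH:6][CH:3]=O`. C2 is bonded to C4, and the formyl carbon C3 sits on N6. We read the changes off one at a time. C2-C4 forms. N6-C3 forms. C2-C3 breaks. The three-atom chain is thus inserted between the isopropyl carbon and the formyl carbon of the aldehyde. As drawn, C4-N7 stays a single bond, and N6-N7 drops to a single bond. At the saddle point the reacting atoms C2, C3, N6, N7 and C4 form a ring of five atoms.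

What stays open is the height of the barrier. How high is it where the structures were optimised, and what do the other levels give on those same structures? We fix our convention here: what follows is electronic energy at B3LYP-D3(BJ)/def2-SVP in the gas phase wherever nothing else is named, with each barrier counted from the separated molecules.

Going through the levels by name, keeping the structures of the saddle point and of the minima on both sides as B3LYP-D3(BJ)/def2-SVP gave them, the barrier in electronic energy above the separated molecules in the gas phase is 33.7 kcal/mol at B3LYP-D3(BJ)/def2-SVP, 40.9 kcal/mol at B3LYP/def2-SVP, 39.0 kcal/mol at M06-2X/def2-TZVP and 40.4 kcal/mol at ωB97M-V/def2-TZVP.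

Next to these entries we write the differences against the geometry's own level, beginning with the dispersion term: at B3LYP-D3(BJ)/def2-SVP, in electronic energy, the D3(BJ) dispersion term lowers the barrier, counted from the separated molecules, by 7.2 kcal/mol. For the next level in the row, in electronic energy in the gas phase, the change from B3LYP-D3(BJ)/def2-SVP to M06-2X/def2-TZVP//B3LYP-D3(BJ)/def2-SVP raises the barrier, counted from the separated molecules, by 5.3 kcal/mol. And for the one after it, in electronic energy in the gas phase, the change from B3LYP-D3(BJ)/def2-SVP to ωB97M-V/def2-TZVP//B3LYP-D3(BJ)/def2-SVP raises the barrier, counted from the separated molecules, by 6.7 kcal/mol.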